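Which bonds change in the step `C1CC1[N+:9](=[CH2:7])[O-:1].c1coc([C:5]#[N:8])n1>>c1coc([C:5]2=[N:8][CH2:7][N:9](C3CC3)[O:1]2)n1`, and how far, and which way, is the barrier of a step of this class corrected?

The bonds change in a ring of five reacting atoms at the saddle point: O1, N9, C7, N8 and C5. As drawn, from left to right, this step is a 1,3-dipolar cycloaddition of a nitrone to a nitrile. One molecule, `[CH2:7]=[N+:9]([O-:1])C1CC1`, is the nitrone. Its nitrogen N9 carries a positive formal charge, a cyclopropyl group, a double bond to the methylene carbon C7 and a single bond to O1, which carries the negative formal charge. The other molecule, `[N:8]#[C:5]c1ncco1`, is an oxazole ring with a cyano group on the ring carbon between its oxygen and its nitrogen; C5 is the cyano carbon and N8 the cyano nitrogen. Two bonds form: C7-N8 joins the methylene end of the nitrone to the cyano nitrogen, and O1-C5 joins the nitrone oxygen to the cyano carbon. C7-N9 drops to a single bond, and N8-C5, triple in the nitrile, is double in the product. In the product, `c1coc([C:5]2=[N:8][CH2:7][N:9](C3CC3)[O:1]2)n1`, the new ring carries the oxazole ring on C5, C7 is a methylene group between two nitrogens, and neither O1 nor N9 bears a formal charge.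

In this class two molecules meet at the saddle point; its barriers here are measured from the separated molecules, at B3LYP-D3(BJ)/def2-SVP, on that level's own geometries and harmonic frequencies, each gas ideal at 1 atm, 298.15 K. To reach a free energy of activation the electronic barrier is corrected for zero-point energy, for thermal enthalpy and, through minus the temperature times its change, for entropy. This step's barrier: 9.5 kcal/mol in electronic energy, 22.9 kcal/mol in free energy; the correction is +13.4 kcal/mol. Taken alone the entropy term amounts to +12.5 kcal/mol; joining two freely moving molecules into one unit at the saddle point trades translation and rotation for vibration. +14.1 kcal/mol is the median correction over 55 of the class's steps, and +13.5 kcal/mol to +14.8 kcal/mol holds four in five of them; the step told here lies under that range. For a further step of the class: its electronic barrier plus 14.1 kcal/mol, margin 0.7 kcal/mol: enough in at least four of five counted steps. 9.5 kcal/mol plus 14.1 kcal/mol makes 23.6 kcal/mol; computed: 22.9 kcal/mol; the gap, 0.7 kcal/mol, lies inside the margin; the margin is the longer of that range's two sides from the median, so a step beyond the end nearer the median can still lie inside it.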